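`CC(C)[C:2]1=[CH:5][C@H:6]([SiH3:7])[CH:4]=[CH:9]1`

Start with what hangs on the ring. The molecule is built on a five-membered carbon ring, and that ring carries two groups. A silyl group sits on C6 and an isopropyl group sits on C2. C6 also bears one hydrogen, which leaves it the only saturated carbon of the ring. Its two ring neighbours are C5 and C4. Each of those bears one hydrogen, and so does C9, the ring carbon between C4 and C2. C5 lies between C2 and C6. Notice that the isopropyl group stands on neither C6 nor C4, the two carbons that silicon will deal with. The double bonds are drawn at C2-C5 and C4-C9, and the single bond C2-C9 links them.

Here is the step as drawn: `CC(C)[C:2]1=[CH:5][C@H:6]([SiH3:7])[CH:4]=[CH:9]1>>CC(C)[C:2]1=[CH:9][C@@H:4]([SiH3:7])[CH:6]=[CH:5]1`. As drawn, from left to right, this step is a [1,5]-sigmatropic shift of a silyl group around a cyclopentadiene ring.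

Which bonds must change? Si7-C6 breaks and Si7-C4 forms, so the silicon moves from C6 to its ring neighbour C4. C6-C5 rises to a double bond, and so does C9-C2. C4-C9 drops to a single bond, and so does C2-C5. On the right-hand side of the drawing, C4 is the saturated carbon, and C9 lies between it and C2.

What would you expect from the drawings alone? The forecaster reasoned that the isopropyl group stood two bonds from the saturated carbon in the reactant and two bonds from it in the product. It concluded that reactant and product were the same compound. The transition state should then be central, with the silicon roughly equidistant from C4 and C6. Si7-C4 and Si7-C6 should advance in concert, and neither should lead. The forecaster expected a single smooth stage with no intermediate. It reasoned that nothing in the structure invited a stepwise or ionic detour. The forecaster thought that the silicon would bind both ring carbons well in a bridged geometry. It expected a low barrier.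

Now walk along the path with me, and bring in the calculation. Throughout, energies are given in electronic energy at B3LYP-D3(BJ)/def2-SVP in the gas phase, unless something else is named, and a barrier is counted from the minimum at the reactant end of the path. You need to keep your eye on two distances, silicon to C6 and silicon to C4, and on the bond orders that go with them. For those, charges are IAO charges and bond orders are Wiberg bond orders in the IAO basis.

Where does the silicon stand on its way over the ring? At 24% of the stretch of the path in which the bonds change the electronic energy at B3LYP-D3(BJ)/def2-SVP in the gas phase is 8.0 kcal/mol above the minimum at the reactant end of the path, with Si7-C4 at 2.40 Å (bond order 0.14), Si7-C6 at 1.97 Å (0.72).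

Where does the transition state lie, and where is the silicon there? The transition state comes at 50% of the stretch of the path in which the bonds change. The atoms stand like this: at 50% of the stretch of the path in which the bonds change the electronic energy at B3LYP-D3(BJ)/def2-SVP in the gas phase is 14.7 kcal/mol above the minimum at the reactant end of the path, with Si7-C4 at 2.15 Å (bond order 0.43), Si7-C6 at 2.15 Å (0.43). The blind forecast that the transition state would be central holds: judged by how far the bond changes have come, the transition state is central.

How high is the climb to that point? The calculation arrives at a barrier in electronic energy above the minimum at the reactant end of the path at B3LYP-D3(BJ)/def2-SVP in the gas phase that comes to 14.7 kcal/mol. Beside it stands a barrier in electronic energy above the minimum at the reactant end of the path at ωB97M-V/def2-TZVP//B3LYP-D3(BJ)/def2-SVP in the gas phase that comes to 13.5 kcal/mol. The blind forecast of 14.0 kcal/mol for the barrier in electronic energy above the minimum at the reactant end of the path at B3LYP-D3(BJ)/def2-SVP in the gas phase lies 0.7 kcal/mol under the calculated value and counts as a hit.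

And how do the two bonds to silicon move against each other? Si7-C4 reaches half of its change at 50% of the stretch of the path in which the bonds change, and Si7-C6 reaches half of its change at 50% of that stretch. The blind forecast that the two bonds would change together along the path is left without a verdict here.

What about the shape of the whole passage over the ring? Here the forecast that the path would run in one stage holds: along the path the bonds change in one stage.

Now cross to the other side of the saddle and read the same two distances again. At 99% of the stretch of the path in which the bonds change the electronic energy at B3LYP-D3(BJ)/def2-SVP in the gas phase is 2.6 kcal/mol above the minimum at the reactant end of the path, with Si7-C4 at 1.93 Å (bond order 0.78), Si7-C6 at 2.58 Å (0.07). At 99% of that stretch the path is not yet at its end: the energy there lies 2.8 kcal/mol above the minimum at the product end of the path. The calculation closes with a -0.2 kcal/mol reaction energy in electronic energy between the minima at the two ends of the path at B3LYP-D3(BJ)/def2-SVP in the gas phase.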